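How high is the barrier when copper hands its hydride to a bound alkene? Let us start with the drawing, you and I, before any figure: `[CuH:1]<-1<-2(<-[CH2:2]=[CH:3]1Cn1c3c(cc([N+]([O-])=O)cc3)c(=O)n1Cc1ccccc1)<-[P](CCC[P]2(C)C)(C)C>>[Cu:1]<-1([CH2:2][CH2:3]Cn2n(c(c3cc(ccc32)[N+](=O)[O-])=O)Cc2ccccc2)<-[P](C)(CCC[P]1(C)C)C`

The step is the shift of a hydride from copper to the inner carbon of a bound alkene. Begin on the metal, where the chemistry sits. Cu1 carries H1 as a hydride, and it holds the alkene C2-C3 side-on. In the starting complex Cu1 carries bis(dimethylphosphino)propane. Both phosphorus atoms of that chelate sit on Cu1, each with its methyl groups, and a propane chain joins them.

Now read the alkene. C2 is a bare methylene carbon. C3 carries a methylene group, and that group leads to a ring nitrogen of a fused ring system. The ring system bears a nitro group and a carbonyl, and its other ring nitrogen carries a benzyl group. The end of the drawing is a copper alkyl: Cu1 sits on C2, and the chelate stays in place. As drawn, C3-H1 forms, and Cu1-H1 and Cu1-C3 break. The source of both geometries and energies is a neural network potential, OrbMol v2; the potential was trained to reproduce ωB97M-V/def2-TZVPD, and geometries and energies carry a correction from a small network, which learned at that level from related steps but from none that leave copper on the end carbon.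

The drawing leaves some things open, and I put them to you as questions. Which way round does the hydride add to the alkene? The drawing set the direction of addition, the calculation did not choose it, and the direction that puts Cu1 on C3 is not told here. Does another group of the molecule get a turn, the nitro group for instance? No other reactive group of the molecule was tested. Which spin state do the calculations use? All three points were calculated with paired spins, as a singlet.

Follow the moving hydrogen through the points. Cu1-H1 is 1.57 Å in the first minimum and 1.61 Å in the transition structure. C3-H1 is 1.67 Å at the saddle. Then look at the hold of the metal on the alkene. In the first minimum Cu1-C3 is 2.11 Å, at the transition state 2.10 Å. C3-C2 is 1.37 Å in the first minimum and 1.42 Å in the transition state. And what of the shape in the second minimum? No bond lengths are quoted for the end, as too few were checked.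

Now for the figures you asked about. The zero is the starting minimum, in gas-phase electronic energy. The hydride must cross a 5.1 kcal/mol barrier. The barrier comes from one starting conformer. Counted from the start, the final form is 24.3 kcal/mol lower. The copper alkyl faces a return barrier of 29.4 kcal/mol. The electronic energies hold no zero-point energy, while a hydrogen moves in this step.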